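`FC(F)(F)O[C:7](/[CH:5]=[CH:8]/CCCC[CH:6]=[CH2:3])=[CH2:2]`

The bonds that have to be made, C8-C6 and C2-C3, and those that change their order can be read from the labelled reaction `FC(F)(F)O[C:7](/[CH:5]=[CH:8]/CCCC[CH:6]=[CH2:3])=[CH2:2]>>FC(F)(F)O[C:7]1=[CH:5][C@H:8]2CCCC[C@@H:6]2[CH2:3][CH2:2]1`. The step drawn here, read from left to right, is an intramolecular Diels-Alder reaction. The reactant, `[CH2:3]=[CH:6]CCCC/[CH:8]=[CH:5]/[C:7](=[CH2:2])OC(F)(F)F`, is one open chain that carries both reacting units. The diene is the run of four carbons C2, C7, C5 and C8, with double bonds drawn between C7 and C2 and between C8 and C5. The dienophile is the terminal double bond between C6 and C3. Four methylene groups link C8 to C6, and this tether holds the two units in one molecule. On the diene, C2 is a methylene end with two hydrogens, and C5 and C8 carry one hydrogen each. C7 carries no hydrogen: its substituent is a trifluoromethoxy group, joined through oxygen. This group therefore stands on an inner carbon of the diene, with C2 and C5 as its neighbours. C8, the other end of the diene, bears the tether. On the dienophile, C6 bears the tether and one hydrogen, and C3 is a methylene end with two hydrogens. Neither carbon of the dienophile holds a heteroatom.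

C8-C6 forms between the two carbons that carry the tether. C2-C3 forms between the two methylene ends. No bond breaks. C5-C7 rises to a double bond, while C8-C5, C7-C2 and C6-C3 each drop to a single bond. The step adds and removes no atom, so reactant and product are isomers. The product, `FC(F)(F)O[C:7]1=[CH:5][C@H:8]2CCCC[C@@H:6]2[CH2:3][CH2:2]1`, is a fused bicycle of two six-membered rings that share C8-C6. One ring consists of C2, C3, C6, C8, C5 and C7, and it holds the one remaining double bond, between C5 and C7. The other ring consists of C8, C6 and the four methylene groups, and it is saturated. The trifluoromethoxy group stays on C7, which is now a carbon of the new double bond. C8 and C6 are drawn as stereocentres with one hydrogen each, and C2 and C3 are now ring methylene groups. The shape of the transition state is trans.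

Energies are electronic, at B3LYP-D3(BJ)/def2-SVP in the gas phase, counted from the minimum at the reactant end of the path; how far a bond has come means the share made of its change in Wiberg bond order between the path's two ends. The step has a barrier of 16.6 kcal/mol and a reaction energy of -46.0 kcal/mol. The saddle point in numbers: C8-C6 2.32 Å (bond order 0.31) and C2-C3 2.24 Å (bond order 0.37). 34%: so far, on the mean, the two forming bonds have come at the saddle point; over 166 steps of the class, computed alike, the median is 35%, and the middle eight tenths run from 33% to 38%: this step lies at the lower edge of that span, within a point of its end. Halved at the median of their reaction energies, -36.3 kcal/mol, these steps show a median of 34% at the saddle points of the more downhill half and of 37% in the other half: in this class the bonds have come less far at the saddle points of the more downhill steps; this step is of the more downhill half. Three classes, computed alike and ordered by their median reaction energies, each with that median and, behind it, the median of how far the bonds have come at its saddle points: this step's class, 166 steps: -36.3 kcal/mol, 35%; a propargyl Claisen-type [3,3]-sigmatropic rearrangement to an allene, 120 steps: -24.9 kcal/mol, 38%; a [1,7]-sigmatropic hydrogen shift, 67 steps: -3.7 kcal/mol, 49%. In this step's class the bonds have come within 3 points of the class's median in eight of ten or more of the steps: so much to allow for on a next step of the class; less far the more downhill that next step is.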